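`C[C:9](=O)[O:5]/[CH:2]=[N:8]/c1ccccc1>>C[C:9](=O)[N:8](c1ccccc1)[CH:2]=[O:5]`

`C[C:9](=O)[O:5]/[CH:2]=[N:8]/c1ccc(F)cc1>>C[C:9](=O)[N:8](c1ccc(F)cc1)[CH:2]=[O:5]`

The pair shown is made of two reactions of a single class: each time, from left to right as drawn, a Mumm rearrangement.

The phenyl member and the 4-fluorophenyl member differ in one group: the phenyl group on N8 of the first is replaced by a 4-fluorophenyl group in the second, which has a fluorine atom where the phenyl ring has a hydrogen. On the left-hand side of each reaction, C2 carries one hydrogen, is double-bonded to N8 and single-bonded to O5, and O5 bears an acetyl group through its carbonyl carbon C9. On the right-hand side, N8 carries three groups: the ring, the acetyl group through C9, and a formyl group through C2, whose oxygen is O5. In both reactions the N8-C9 bond forms and the O5-C9 bond breaks. The C2-O5 bond rises to a double bond, and the C2-N8 bond drops to a single bond. On each side the ring is bonded directly to N8, an atom whose bonds change. The fluorine atom of the 4-fluorophenyl member stands further off, at the para position of that ring, on both sides of the reaction.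

For both members the reaction energy is taken between the reactant and the product, each at its lowest located minimum, right-hand side less left-hand side; the structures of reactants and products were optimised once, in the gas phase, and both media use them; lower means further towards the negative; at 1.0 kcal/mol or less apart, two reaction energies are too close to call; only the medium changes; the reaction energies stay electronic and at B3LYP-D3(BJ)/def2-SVP. For the reaction energy in the gas phase the calculation returns -17.5 kcal/mol for the phenyl member and -13.7 kcal/mol for the 4-fluorophenyl member: the phenyl member is lower in reaction energy by 3.8 kcal/mol. In a conductor-like polarizable continuum model of acetonitrile, -19.4 kcal/mol is computed as the reaction energy of the phenyl member, -15.4 kcal/mol as that of the 4-fluorophenyl member: the phenyl member is lower in reaction energy by 4.0 kcal/mol. The difference, the 4-fluorophenyl member's reaction energy less the phenyl member's, is what a formal exchange would cost or give: the 4-fluorophenyl member's reaction forwards together with the phenyl member's backwards. On going from the gas phase to the conductor-like model of acetonitrile the reaction energy of the phenyl member shifts by -1.9 kcal/mol, the one of the 4-fluorophenyl member by -1.7 kcal/mol: the difference goes from +3.8 kcal/mol to +4.0 kcal/mol, a change of 0.2 kcal/mol. Within the class (141 counted pairs from 117 reactions), signs aside, the median is 0.9 kcal/mol for a reaction energy's shift and 0.7 kcal/mol for a difference's change, and 1.1 kcal/mol bounds the change in eight pairs out of ten; 100 pairs can be ranked in the gas phase, and in the conductor-like model of acetonitrile the ranking is unchanged in 96, reversed in none and lost, as too close, in 4; the pairs counted for the class include this pair. If a further pair from the class is to be judged, carry the difference in the gas phase over unchanged; eight times out of ten the difference in the conductor-like model of acetonitrile lies within 1.1 kcal/mol of that; the ranking is kept in 96 of 100 ranked pairs; single reaction energies are shifted more, but less than twice as much: 0.9 kcal/mol against 0.7 kcal/mol in the median; the accuracy of the continuum model is not what these counts test. In this pair the difference changes by 0.2 kcal/mol, within the rule's 1.1 kcal/mol; in the gas phase as in the conductor-like model of acetonitrile, the lower reaction energy belongs to the phenyl member.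

How often such an estimate holds was counted on some computed cases of the class; for further cases it may hold less often.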